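Question: how high is the barrier of the ring closure between `[CH2:3]=[CH:5]/[CH:7]=[CH:1]/SCC` and `[CH2:4]=[CH:2]C=O`, and what does that figure depend on?

Read the drawn structures. C1 carries the ethylthio group and is joined through C7 and C5 to the methylene end C3. In the other molecule C2 bears the aldehyde group and C4 is a plain methylene end. C3-C2 forms and C1-C4 forms, so a ring closes. C5-C7 rises to a double bond, while C3-C5, C7-C1 and C2-C4 each drop to a single bond. At the saddle point the reacting atoms form a ring of six; the approach is endo, and the aldehyde carbonyl group is s-cis to the reacting C2-C4 double bond.

The forecaster reasoned that the sulfur group pushes electrons into the four-carbon chain and that the aldehyde pulls them from its alkene. It expected this polarization to bring the barrier below that of the unsubstituted parent reaction. For the reaction energy the forecaster argued that trading two pi bonds for two sigma bonds should release much energy, and it thought that the lost conjugation on both sides would trim this.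

For the energies, the level is ωB97M-V/def2-TZVP//B3LYP-D3(BJ)/def2-SVP in the gas phase and the energies are given in electronic energy, unless something else is named; a barrier is counted from the separated molecules. The climb to the saddle point is a barrier in electronic energy above the separated molecules at ωB97M-V/def2-TZVP//B3LYP-D3(BJ)/def2-SVP in the gas phase that comes to 16.9 kcal/mol. On that climb, the blind forecast of 17.0 kcal/mol for the barrier in electronic energy above the separated molecules at ωB97M-V/def2-TZVP//B3LYP-D3(BJ)/def2-SVP in the gas phase was 0.1 kcal/mol too high, which counts as a hit. The blind forecast of -39.0 kcal/mol for the reaction energy in electronic energy between the separate, relaxed molecules of the two sides at ωB97M-V/def2-TZVP//B3LYP-D3(BJ)/def2-SVP in the gas phase was 4.2 kcal/mol too high.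

Now the kind of energy. Zero-point energy is the vibrational energy that a molecule keeps even in its ground vibrational state. With it the calculation finds a barrier in electronic energy with zero-point energy above the separated molecules at ωB97M-V/def2-TZVP//B3LYP-D3(BJ)/def2-SVP in the gas phase that comes to 19.6 kcal/mol. Next comes a barrier in enthalpy above the separated molecules at ωB97M-V/def2-TZVP//B3LYP-D3(BJ)/def2-SVP in the gas phase that comes to 18.3 kcal/mol. The step to free energy leads to a barrier in free energy (harmonic, 1 atm) above the separated molecules at ωB97M-V/def2-TZVP//B3LYP-D3(BJ)/def2-SVP in the gas phase that comes to 34.1 kcal/mol. Treating the low modes differently yields a barrier in free energy (low modes after Grimme, 1 atm) above the separated molecules at ωB97M-V/def2-TZVP//B3LYP-D3(BJ)/def2-SVP in the gas phase that comes to 34.0 kcal/mol. Changing the standard state as well leaves a barrier in free energy (low modes after Grimme, 1 M) above the separated molecules at ωB97M-V/def2-TZVP//B3LYP-D3(BJ)/def2-SVP in the gas phase that comes to 32.1 kcal/mol.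

Then the level of theory: with the saddle point and the minima on both sides kept as optimised at B3LYP-D3(BJ)/def2-SVP, the barrier in electronic energy above the separated molecules in the gas phase comes to 9.5 kcal/mol at B3LYP-D3(BJ)/def2-SVP, 14.8 kcal/mol at B3LYP-D3(BJ)/def2-TZVP, 15.7 kcal/mol at M06-2X/def2-TZVP, 16.4 kcal/mol at ωB97X-D/6-311+G(d,p) and 16.9 kcal/mol at ωB97M-V/def2-TZVP.

Finally the medium. Going from the gas phase to a conductor-like polarizable continuum model of toluene at B3LYP-D3(BJ)/def2-SVP, in electronic energy, moves the barrier, counted from the separated molecules, by 0.7 kcal/mol, which counts as about the same. Going from the gas phase to the SMD (solvation model based on density) continuum model of toluene at B3LYP-D3(BJ)/def2-SVP, in electronic energy, moves the barrier, counted from the separated molecules, by 1.0 kcal/mol, which counts as about the same. For the other solvent, going from the gas phase to a conductor-like polarizable continuum model of acetonitrile at B3LYP-D3(BJ)/def2-SVP, in electronic energy, raises the barrier, counted from the separated molecules, by 1.3 kcal/mol.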